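`CC(C)(C)[C:2]#[N+:4][N-:7]C.O=C[CH:3]=[CH2:1]`

Five atoms make up the ring in which the bonds change: C2, N4, N7, C1 and C3, taken in that order around the ring. The reaction that closes it is `CC(C)(C)[C:2]#[N+:4][N-:7]C.O=C[CH:3]=[CH2:1]>>CC(C)(C)[C:2]1=[N:4][N:7](C)[CH2:1][C@@H:3]1C=O`.

The step drawn here, read from left to right, is a 1,3-dipolar cycloaddition of a nitrile imine to an alkene.

Partner A is `C[N-:7][N+:4]#[C:2]C(C)(C)C`, which bears C2, N4 and N7, and partner B is `[CH2:1]=[CH:3]C=O`, which bears C1 and C3. Partner A carries a tert-butyl group on C2 and a methyl group on N7. Partner B carries an aldehyde group on C3, and C1 is its methylene end.

Which bonds have to change? C2-C3 and N7-C1 form, and these two new bonds close the ring. C3-C1 drops to a single bond. C2-N4 is drawn triple in partner A and double in the product.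

How close do the reacting atoms stand at the transition state? The optimised structure has 2.50 Å for C2-C3 and 2.21 Å for N7-C1 at the transition state. Those distances compare with a C2-C3 distance of 1.54 Å at the product end of the path and an N7-C1 distance of 1.47 Å.

How far has each new bond come? The charges are IAO charges and the bond orders are of Wiberg's kind, in the IAO basis, at B3LYP-D3(BJ)/def2-SVP. C2-C3 has covered 16% of the way to its product bond order at the transition state, and N7-C1 has covered 26% of the way to its product bond order. The bond order of N7-C1 at the transition state, 0.30, is larger than that of C2-C3, 0.18. On average the two forming bonds stand at 21% of their change in bond order at the transition state, and this is an early transition state.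

What of the bonds drawn in the reactants? The saddle point carries a bond order of 2.17 for C2-N4 at the transition state, a bond order of 1.57 for C3-C1 and a bond order of 1.39 for N7-N4. Along the path the bonds change in one stage.

Which partner gives electrons? Two orbital gaps bear on that: the gap from the HOMO of partner A to the LUMO of partner B at B3LYP-D3(BJ)/def2-SVP, 3.7 eV, is smaller than the gap from the HOMO of partner B to the LUMO of partner A at B3LYP-D3(BJ)/def2-SVP, 6.8 eV. The charge at the saddle point speaks to the same question: partner A has given up 0.16 e of charge at the transition state, and partner B has taken up 0.16 e of charge at the transition state.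

What does it cost, in electronic energy, to bend each partner into shape? For the energies from here on, read every energy as electronic energy at B3LYP-D3(BJ)/def2-TZVP on geometries from B3LYP-D3(BJ)/def2-SVP in the gas phase unless the sentence names something else, and every barrier as measured from the complex of the two partners. The electronic distortion energy of partner A at B3LYP-D3(BJ)/def2-SVP in the gas phase, 9.3 kcal/mol, is larger than that of partner B, 3.7 kcal/mol. Once bent, the two partners meet with an electronic interaction energy of -19.6 kcal/mol between the two distorted partners at the transition state at B3LYP-D3(BJ)/def2-SVP in the gas phase.

How high is the barrier? The calculation gives a 4.1 kcal/mol barrier in electronic energy above the complex of the two partners at B3LYP-D3(BJ)/def2-TZVP//B3LYP-D3(BJ)/def2-SVP in the gas phase.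

Where does the step end? The path ends in the five-membered ring, with a reaction energy in electronic energy between the minima at the two ends of the path at B3LYP-D3(BJ)/def2-TZVP//B3LYP-D3(BJ)/def2-SVP in the gas phase that comes to -47.7 kcal/mol. On the same geometries the more reliable ωB97M-V/def2-TZVP puts this step's reaction energy about 13 kcal/mol lower than B3LYP-D3(BJ)/def2-TZVP does, which would make it about -61 kcal/mol.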